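Start with the chlorine: in `Cl/[CH:8]=[CH:5]\[CH:7]=[CH2:4].[CH2:3]=[CH2:1]>>Cl[C@@H:8]1[CH:5]=[CH:7][CH2:4][CH2:3][CH2:1]1` it sits on C8, an end carbon of the diene and one of the atoms that must take a new bond. The other end of the diene, C4, bears just hydrogens, and so do C3 and C1 of ethylene. The inner carbons C5 and C7 carry one hydrogen each.

As drawn, from left to right, this step is a Diels-Alder reaction.

Two bonds form, C4-C3 and C8-C1. C5-C7 rises to a double bond, while C4-C7, C5-C8 and C3-C1 each drop to a single bond. A six-membered ring closes, and the chlorine ends up on the ring carbon C8, next to C5 of the new double bond.

How high is the way there, and how far down does it lead? The forecaster reasoned that ethylene has no activating group to lower the barrier. It thought the chlorine on C8 would change the barrier little from that of the parent diene and might nudge it up slightly. For the energy released, the forecaster expected the exchange of two pi bonds for two sigma bonds to be the main term. It judged that chlorine would be about as comfortable on a saturated carbon as on a vinyl carbon.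

The setting, unless another is named: electronic energy, ωB97M-V/def2-TZVP//B3LYP-D3(BJ)/def2-SVP, the gas phase, with a barrier measured from the separated molecules.

The calculation finds a 27.1 kcal/mol barrier in electronic energy above the separated molecules at ωB97M-V/def2-TZVP//B3LYP-D3(BJ)/def2-SVP in the gas phase. The blind forecast of 23.0 kcal/mol for the barrier in electronic energy above the separated molecules at ωB97M-V/def2-TZVP//B3LYP-D3(BJ)/def2-SVP in the gas phase proved 4.1 kcal/mol too low.

The two partners can also settle into a complex, a starting point of its own. From there the climb comes out as a 25.6 kcal/mol barrier in electronic energy above the complex of the two partners at ωB97M-V/def2-TZVP//B3LYP-D3(BJ)/def2-SVP in the gas phase. Put the same question to the method that gave the geometries. The barrier in electronic energy at B3LYP-D3(BJ)/def2-SVP in the gas phase counted from the complex of the two partners and that counted from the separated molecules lie 0.5 kcal/mol apart, which counts as about the same. The depth of the complex is no sharp number here: in a double-zeta basis close partners borrow each other's basis functions, and that lowers both the complex and the transition state by a few kcal/mol against the separated molecules.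

Now comes the choice of method. Keeping the structures of the saddle point and of the minima on both sides as B3LYP-D3(BJ)/def2-SVP gave them, the barrier in electronic energy above the separated molecules in the gas phase is 20.6 kcal/mol at B3LYP-D3(BJ)/def2-SVP, 22.8 kcal/mol at M06-2X/6-31G(d), 18.9 kcal/mol at PBE0-D3(BJ)/def2-SVP and 27.1 kcal/mol at ωB97M-V/def2-TZVP. With B3LYP-D3(BJ)/def2-SVP as the reference, M06-2X/6-31G(d)//B3LYP-D3(BJ)/def2-SVP gives a barrier, counted from the separated molecules, that is 2.2 kcal/mol higher, in electronic energy in the gas phase, while with B3LYP-D3(BJ)/def2-SVP as the reference, PBE0-D3(BJ)/def2-SVP//B3LYP-D3(BJ)/def2-SVP gives a barrier, counted from the separated molecules, that is 1.7 kcal/mol lower, in electronic energy in the gas phase.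

What remains is where the step leads, to the chlorinated ring. The path ends with a -50.7 kcal/mol reaction energy in electronic energy between the minima at the two ends of the path at ωB97M-V/def2-TZVP//B3LYP-D3(BJ)/def2-SVP in the gas phase. The geometry's own method gives a -48.8 kcal/mol reaction energy in electronic energy between the minima at the two ends of the path at B3LYP-D3(BJ)/def2-SVP in the gas phase. The two sides, taken apart, show a -49.3 kcal/mol reaction energy in electronic energy between the separate, relaxed molecules of the two sides at ωB97M-V/def2-TZVP//B3LYP-D3(BJ)/def2-SVP in the gas phase. The blind forecast of -40.0 kcal/mol for the reaction energy in electronic energy between the separate, relaxed molecules of the two sides at ωB97M-V/def2-TZVP//B3LYP-D3(BJ)/def2-SVP in the gas phase proved 9.3 kcal/mol too high.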